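On seeing the two structures, the forecaster thought of a cycloaddition in which a three-atom unit adds across a carbon-carbon double bond and closes a ring. The drawing is plain enough on the outline. Partner A is `[CH:5]#[N+:4][CH2-:3]`, which bears C3, N4 and C5, and partner B is `C/[CH:2]=[CH:7]/Sc1ccccc1`, which bears C2 and C7. In the product `C[C@@H:2]1[CH:5]=[N:4][CH2:3][C@H:7]1Sc1ccccc1` the ring has five members, the methyl group sits on C2 and the phenylthio group sits on C7. C5-C2 forms and C3-C7 forms, and the ring is closed by these two links.

The forecaster reasoned that both molecules are rich in electrons. It thought that the sulfur lone pair would push density onto C2, the alkene carbon remote from sulfur. The forecaster concluded that the main flow of electrons should run from C2 into the empty orbital of the three-atom unit, which it pictured as largest at C5. From that the forecaster expected a tight contact between C5 and C2 at the saddle point and a wider one between C3 and C7. The methyl group on C2 was thought to cost something in approach and to add something in donor strength, and the forecaster judged that the two effects would roughly cancel.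

As for the height of the climb, the forecaster argued that this kind of three-atom unit should react readily with simple alkenes and should need little bending before bonding sets in. It thought that pairing it with an alkene that is itself a donor would push the barrier up somewhat. The forecaster also expected a strong release of energy on ring closure, and it inferred that the saddle point would come early, with both new contacts still long.

Now to the optimised saddle point, beginning with its geometry. For the contact at the methyl-bearing carbon the calculation finds a C5-C2 distance of 2.32 Å at the transition state, against a C5-C2 distance of 1.52 Å at the product end of the path. The blind forecast of 2.25 Å for C5-C2 at the transition state came out 0.07 Å too short, which counts as a hit. At the sulfur-bearing carbon the structure has a C3-C7 distance of 2.56 Å, and this contact ends as a C3-C7 distance of 1.55 Å at the product end of the path. On this second distance, the blind forecast of 2.55 Å for C3-C7 at the transition state came out 0.01 Å too short, which counts as a hit.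

The vibration that carries the system over the top is a single imaginary frequency of 370i cm-1. Within that motion, of the stretching of the two forming bonds in the imaginary mode, C5-C2 makes up 61%, and of the stretching of the two forming bonds in the imaginary mode, C3-C7 makes up 39%.

How far has the bonding come at this point? A word on definitions is needed here: the charges are IAO charges and the bond orders are of Wiberg's kind, in the IAO basis, at B3LYP-D3(BJ)/def2-SVP. By that measure C5-C2 has made 27% of its change in bond order at the transition state, and C3-C7 has made 22% of its change in bond order. The alkene bond and the nitrogen-carbon bond of the three-atom unit can be followed in the same way: the saddle point shows a bond order of 1.63 for C2-C7 and a bond order of 1.48 for N4-C3. Some charge also passes between the molecules, and partner A has given up 0.13 e of charge at the transition state. The forecaster's guess that electrons would flow mainly from the alkene into the three-atom unit does not hold: the net flow runs the other way. Where the saddle point lies along the path: the blind forecast that the transition state would be early holds: the saddle point is early.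

Next the energies, and for these the convention has to be set: unless something else is named, an energy here is an electronic energy at ωB97X-D/def2-TZVP on geometries from B3LYP-D3(BJ)/def2-SVP in the gas phase, and a barrier is counted from the complex of the two partners. What does it cost to bend each molecule into the shape it has at the top? Bending the three-atom unit takes an electronic distortion energy of partner A of 9.9 kcal/mol at B3LYP-D3(BJ)/def2-SVP in the gas phase. For the alkene the breakdown has an electronic distortion energy of partner B of 7.2 kcal/mol at B3LYP-D3(BJ)/def2-SVP in the gas phase. The ring closure itself comes with a -68.3 kcal/mol reaction energy in electronic energy between the minima at the two ends of the path at ωB97X-D/def2-TZVP//B3LYP-D3(BJ)/def2-SVP in the gas phase.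

The height of the climb was evaluated with several functionals and basis sets on the same geometries, and the barrier in electronic energy above the complex of the two partners in the gas phase, always with the saddle point and the minima on both sides as optimised at B3LYP-D3(BJ)/def2-SVP, comes to 9.6 kcal/mol at B3LYP-D3(BJ)/def2-SVP, 10.3 kcal/mol at M06-2X/6-311+G(d,p), 11.2 kcal/mol at M06-2X/def2-TZVP, 11.3 kcal/mol at ωB97X-D/def2-SVP and 12.4 kcal/mol at ωB97X-D/def2-TZVP. The blind forecast of 11.0 kcal/mol for the barrier in electronic energy above the complex of the two partners at ωB97X-D/def2-TZVP//B3LYP-D3(BJ)/def2-SVP in the gas phase came out 1.4 kcal/mol too low, which counts as a hit.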